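`[CH2:5]=[N+:2]=[N-:8].CC(=O)O[C:7]1=[CH:3]CCC1`

Two new bonds have to form, one at C5 and one at N8, and C5-N2 and C7-C3 each drop to a single bond. I look at the partners. `[CH2:5]=[N+:2]=[N-:8]` has C5 as its methylene end, N2 in the middle and N8 at the other end. `CC(=O)O[C:7]1=[CH:3]CCC1` is a five-membered ring with one double bond, C7-C3. C7 carries the acetoxy group. C3 carries one hydrogen.

I see two ways to pair these ends. In one, C5-C7 forms and N8-C3 forms: `[CH2:5]=[N+:2]=[N-:8].CC(=O)O[C:7]1=[CH:3]CCC1>>CC(=O)O[C@@:7]12CCC[C@@H:3]1[N:8]=[N:2][CH2:5]2`. This is the acetoxy-bearing carbon at carbon path, and it ends in `CC(=O)O[C@@:7]12CCC[C@@H:3]1[N:8]=[N:2][CH2:5]2`, with C7 bonded to C5. In the other, C5-C3 forms and N8-C7 forms: `[CH2:5]=[N+:2]=[N-:8].CC(=O)O[C:7]1=[CH:3]CCC1>>CC(=O)O[C@:7]12CCC[C@H:3]1[CH2:5][N:2]=[N:8]2`. This is the acetoxy-bearing carbon at nitrogen path, and it ends in `CC(=O)O[C@:7]12CCC[C@H:3]1[CH2:5][N:2]=[N:8]2`, with C7 bonded to N8. Each product has a new five-membered ring fused to the old one, with the two nitrogens side by side.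

I fix one convention for the saddle points: by bond order is meant the Wiberg bond order in the IAO basis, by charge the IAO charge, at B3LYP-D3(BJ)/def2-SVP. Now I have three questions. How far has each new bond come at its transition state? How high is each barrier? What sets the two transition states apart?

I begin with the acetoxy-bearing carbon at carbon path. At its transition state the reacting atoms form a ring of five atoms: C5, C7, C3, N8 and N2. C5-C7 stands at 34% of its change in bond order at the transition state of the acetoxy-bearing carbon at carbon path, and N8-C3 stands at 29% of its change in bond order. How do these two new bonds stand against each other? At the transition state of the acetoxy-bearing carbon at carbon path, C5-C7 and N8-C3 are about equally far along.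

Now I turn to the acetoxy-bearing carbon at nitrogen path. Its reacting atoms also form a ring of five atoms, this time through C5-C3 and N8-C7. C5-C3 stands at 35% of its change in bond order at the transition state of the acetoxy-bearing carbon at nitrogen path, and N8-C7 stands at 26% of its change in bond order. Where do the two saddle points lie along their paths? The transition state is early in both paths.

Next come the heights. The level is ωB97M-V/def2-TZVP//B3LYP-D3(BJ)/def2-SVP in the gas phase and the energies are given in electronic energy, unless something else is named; a barrier is counted from the separated molecules. Both paths start from `C=[N+]=[N-]` and `CC(=O)OC1=CCCC1`. In the calculation, from the acetoxy-bearing carbon at carbon path to the acetoxy-bearing carbon at nitrogen path the barrier in electronic energy above the separated molecules at ωB97M-V/def2-TZVP//B3LYP-D3(BJ)/def2-SVP in the gas phase goes down by 1.3 kcal/mol, from 16.4 kcal/mol to 15.1 kcal/mol. That gives me the verdict on the fork: the acetoxy-bearing carbon at nitrogen path is favoured over the acetoxy-bearing carbon at carbon path, of the paths computed.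

What sets the two transition states apart? I go atom by atom. At the methylene end, the charge on C5 at the transition state of the acetoxy-bearing carbon at carbon path, -0.29 e, and that at the transition state of the acetoxy-bearing carbon at nitrogen path, -0.28 e, are about the same. At the terminal nitrogen, the charge on N8 at the transition state of the acetoxy-bearing carbon at carbon path, -0.10 e, is more positive than that at the transition state of the acetoxy-bearing carbon at nitrogen path, -0.13 e.

The two ring carbons come next. On one side of the fork I read a charge of 0.16 e on C7 at the transition state of the acetoxy-bearing carbon at carbon path and a charge of -0.18 e on C3. On the other side I read a charge of 0.14 e on C7 at the transition state of the acetoxy-bearing carbon at nitrogen path and a charge of -0.17 e on C3.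

Then I look at the two products. The reaction energy in electronic energy between the separate, relaxed molecules of the two sides at ωB97M-V/def2-TZVP//B3LYP-D3(BJ)/def2-SVP in the gas phase on the acetoxy-bearing carbon at carbon path, -43.1 kcal/mol, is higher than that on the acetoxy-bearing carbon at nitrogen path, -44.7 kcal/mol.

One pair of barriers remains. The barrier in electronic energy above the separated molecules at B3LYP-D3(BJ)/def2-SVP in the gas phase on the acetoxy-bearing carbon at carbon path, 13.0 kcal/mol, is higher than that on the acetoxy-bearing carbon at nitrogen path, 11.3 kcal/mol.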